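A: The groups stand out in `CCC(=O)[C@H:7]1[CH2:8][C:5](OC)=[N:6]1>>CCC(=O)/[CH:7]=[N:6]\[C:5](OC)=[CH2:8]`: C7 carries one hydrogen and a propanoyl group, joined through its carbonyl carbon, and C5 carries a methoxy group.

B: And the other two ring atoms?

A: N6 has no substituent: it is bonded only to C5 and C7, with the double bond to C5 as drawn. C8 is a plain methylene with two hydrogens, bonded to C5 and C7. So the reactant is a four-membered ring of three carbons and one nitrogen.

B: Which ring bond goes?

A: C8-C7 breaks. It joins the methylene to the carbon that bears the propanoyl group. On the product side the chain runs C7, N6, C5, C8, with C8 as a methylene end.

B: What happens to the double bond of the ring?

A: C5-N6 drops to a single bond. N6-C7 rises to a double bond, and C8-C5 rises to a double bond.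

B: So all four ring bonds change, yet no new bond forms between atoms that were apart?

A: Yes. One bond breaks, three change their order, and no hydrogen changes its place: C7 keeps its one hydrogen and C8 keeps its two. Reactant and product are isomers.

B: What of the substituents?

A: The propanoyl group stays on C7 and the methoxy group stays on C5. The carbonyl group is among none of the bonds that change. C7 is a stereocentre as drawn in the reactant, and in the product it is a doubly bonded carbon, so that stereocentre is gone.

B: And the geometry of the new double bond?

A: As drawn, the propanoyl group and C5 stand on the same side of N6-C7. In the optimised transition state the carbonyl of the propanoyl group is s-cis to the forming N6-C7 double bond.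

B: What does this opening cost?

A: Each number in a solvent rests on single points at the gas-phase geometries, in electronic energy at B3LYP-D3(BJ)/def2-SVP, and is set against the gas phase; the barrier is counted from the minimum at the reactant end of the path; up to 0.5 kcal/mol counts as about the same. For this ring opening the calculation finds a barrier of 32.7 kcal/mol in the gas phase.

B: The conductor-like model lowers the barrier by 0.4 kcal/mol in acetonitrile and lowers it by 0.1 kcal/mol in toluene: both count as about the same as in the gas phase.

A: SMD raises the barrier by 0.6 kcal/mol in acetonitrile and raises it by 0.8 kcal/mol in toluene.

B: The two continuum models part most for acetonitrile: SMD gives a barrier 1.0 kcal/mol higher than the conductor-like model.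

A: By charge is meant the IAO charge. The labelled atoms are the ring atoms C5, N6, C7 and C8, and at them C8-C7 breaks, C8-C5 and N6-C7 rise to double bonds, and C5-N6 drops to a single bond.

B: The labelled atoms bear about as much charge, whatever its sign, at the transition state as at the reactant end of the path.

A: Of every 100 steps computed alike whose labelled atoms bear about as much charge, signs aside, at the transition state, acetonitrile in the conductor-like model lowers the barrier in 48, leaves it about the same in 35 and raises it in 17: this step is one of the 35 with about the same barrier; in SMD acetonitrile raises this step's barrier.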